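`Cl[C:4]([O:2][CH2:9][CH:7]=[CH2:1])=[CH2:8]`

I trace the ring before anything else. Six atoms carry the change: C8, C4, O2, C9, C7, C1. The starting molecule is `Cl[C:4]([O:2][CH2:9][CH:7]=[CH2:1])=[CH2:8]`. In it O2 links C4 to C9. C4 bears the chlorine and a double bond to the methylene end C8. C9 sits next to C7, and C7 is doubly bonded to the methylene end C1.

Now the bonds. C8-C1 forms. O2-C9 breaks. C4-O2 rises to a double bond. C9-C7 rises to a double bond. C8-C4 drops to a single bond. C7-C1 drops to a single bond. That leaves `Cl[C:4](=[O:2])[CH2:8][CH2:1][CH:7]=[CH2:9]`, an acid chloride with a terminal alkene. At the saddle point the six reacting atoms form a boat ring.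

How high is the barrier? And which number do I mean when I say that word? I fix the convention before I quote anything: unless something else is named, an energy here is an electronic energy at ωB97M-V/def2-TZVP on geometries from B3LYP-D3(BJ)/def2-SVP in the gas phase, and a barrier is counted from the reactant at its lowest located minimum.

For this saddle point the calculation gives a 26.1 kcal/mol barrier in electronic energy above the reactant at its lowest located minimum at ωB97M-V/def2-TZVP//B3LYP-D3(BJ)/def2-SVP in the gas phase. That is my reference. I go on one kind of energy at a time.

What does zero-point energy do? According to the calculation, going from electronic energy to electronic energy with zero-point energy lowers the barrier by 1.1 kcal/mol. Next, the enthalpy. There the calculation finds that going from electronic energy to enthalpy lowers the barrier by 1.5 kcal/mol.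

Now the free energy, all vibrations harmonic. The calculation gives a 26.2 kcal/mol barrier in free energy (harmonic, 1 atm) above the reactant at its lowest located minimum at ωB97M-V/def2-TZVP//B3LYP-D3(BJ)/def2-SVP in the gas phase.

The soft vibrations can be handled differently. In the treatment after Grimme, the entropy of each vibration is placed between that of a harmonic oscillator and that of a free rotor, closer to the rotor the softer the vibration is, while zero-point energy and enthalpy stay harmonic. With it the calculation gives a 25.7 kcal/mol barrier in free energy (low modes after Grimme, 1 atm) above the reactant at its lowest located minimum at ωB97M-V/def2-TZVP//B3LYP-D3(BJ)/def2-SVP in the gas phase.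

One item is left, the standard state. What does the harmonic free energy look like there? The calculation gives a 26.2 kcal/mol barrier in free energy (harmonic, 1 M) above the reactant at its lowest located minimum at ωB97M-V/def2-TZVP//B3LYP-D3(BJ)/def2-SVP in the gas phase.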